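The forecaster could see the structures of this step, which bonds change, the level and the medium. It could see no number at all: no energy, no length and no bond order. The drawing it worked from is `C/[N:2]=[CH:6]/[C:8](F)=[N+:7]=[N-:1]>>C[n:2]1[cH:6][c:8](F)[n:7][n:1]1`.

What can be read from that drawing? N2 carries the methyl group and is double-bonded to C6. C6 is joined to C8, which bears the fluorine. C8 is double-bonded to N7, and N7 to the terminal N1. As drawn, N7 has the formal plus charge and N1 the formal minus charge. In the drawn ring, N2 keeps the methyl group and C8 keeps the fluorine. The one new bond is N2-N1, and no bond breaks.

The step drawn here, read from left to right, is a ring closure of an alpha-diazoimine to a 1,2,3-triazole.

What did the structures promise? The forecaster reasoned that the lone pair on N2 would attack N1. It reasoned that the short chain would hold the two ends close, and it expected a strongly exothermic closure. The forecaster judged that the fluorine on C8 would stabilise the open form slightly and raise the barrier by a little. The methyl group on N2 was thought to help the attack mildly. The forecaster concluded that the step would be facile. It argued that so exothermic a step should reach its transition state early. It expected the forming bond to be still long at that point.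

How high is the climb? Barriers are counted from the minimum at the reactant end of the path; unless something else is named they are given in electronic energy, in the gas phase, at ωB97M-V/def2-TZVP//B3LYP-D3(BJ)/def2-SVP. For this closure the calculation gives a 7.9 kcal/mol barrier in electronic energy above the minimum at the reactant end of the path at ωB97M-V/def2-TZVP//B3LYP-D3(BJ)/def2-SVP in the gas phase. The blind forecast of 12.0 kcal/mol for the barrier in electronic energy above the minimum at the reactant end of the path at ωB97M-V/def2-TZVP//B3LYP-D3(BJ)/def2-SVP in the gas phase lies 4.1 kcal/mol over the calculated value. The energy balance of the step as a whole comes out as a -37.1 kcal/mol reaction energy in electronic energy between the minima at the two ends of the path at ωB97M-V/def2-TZVP//B3LYP-D3(BJ)/def2-SVP in the gas phase.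

How long is the new bond at the top of the climb? The calculated ring carries N2-N1 at 1.34 Å at the product end of the path. The optimised structure at the top has N2-N1 at 2.41 Å at the transition state. The forecast of 2.05 Å for N2-N1 is 0.36 Å shorter than the calculated value.

What has happened to the rest of the chain by then? Bond orders are Wiberg bond orders in the IAO basis and charges are IAO charges, at B3LYP-D3(BJ)/def2-SVP. The new bond stands with a bond order of 0.28 for N2-N1 at the transition state. Along the chain the computed structure carries a bond order of 1.16 for C6-C8, a bond order of 1.74 for N2-C6 and a bond order of 2.16 for N7-N1.

And the two atoms that are joined? For the methyl-bearing nitrogen the calculation has N2 with a charge of -0.29 e at the reactant end of the path and N2 with a charge of -0.27 e at the transition state. For the terminal nitrogen it has N1 with a charge of -0.07 e at the reactant end of the path and N1 with a charge of -0.05 e at the transition state.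

What remains is the shape of the path and the place of its summit. Along the path the bonds change in one stage. N2-N1 stands at 16% of its change in bond order at the transition state. The blind forecast that the transition state would be early holds: the saddle point is early.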